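Let us begin with the drawing, and as you read it, note which groups sit on the reacting atoms: `N[C:7](O)([CH:2]=O)[CH3:5]>>N[C:7](O)=[CH2:5].O=[CH2:2]`. Sorted by what happens to the bonds, this step stands with steps that start from one molecule, from two public data sets, recomputed alike, in which likewise a carbon-hydrogen bond forms, a carbon-carbon bond breaks, a carbon-hydrogen bond breaks and a carbon-carbon single bond becomes a double bond. For the class it counts which bonds change and which of them share an atom, nothing else in the molecule; no member has more than 10 non-hydrogen atoms.

The single reactant is the aldehyde `[CH3:5][C:7](N)(O)[CH:2]=O`. What sits on C7? You find an amino group, a hydroxyl group and two carbon neighbours, C2 and C5, and C7 carries no hydrogen of its own. And those neighbours? C2 is the aldehyde carbon, double-bonded to oxygen and carrying one hydrogen. C5 is a methyl carbon, and H5 is one of its three hydrogens.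

Which bonds change? The C5-H5 bond breaks and the C2-H5 bond forms, which puts H5 on the aldehyde carbon. The C7-C2 bond breaks as well, and this cuts the molecule into two. C7-C5 rises to a double bond. Where are the reacting atoms at the saddle point? They form a ring of four atoms: C7, C2, H5 and C5.

And what do you get? Two molecules. One is `[CH2:5]=[C:7](N)O`, with its new carbon-carbon double bond and C5 as a methylene end. The other is `[CH2:2]=O`, formaldehyde, in which C2 now bears two hydrogens, the former H5 among them.

Geometries from B3LYP-D3(BJ)/def2-SVP; on them electronic energies in the gas phase, barriers from the minimum at the reactant end of the path. This step's barrier reads 75.0 kcal/mol at M06-2X/def2-TZVP and 75.7 kcal/mol at ωB97M-V/def2-TZVP, a move by +0.7 kcal/mol. The class's own record, 309 steps computed alike: a median move of +0.2 kcal/mol, eight of ten from -1.6 kcal/mol to +1.3 kcal/mol: this step lies inside that span. In the median the class hardly moves, by +0.2 kcal/mol: what matters is the allowance; for a next step of this class computed alike, add the class's median to its barrier at M06-2X/def2-TZVP and allow 1.8 kcal/mol either way for the barrier at ωB97M-V/def2-TZVP: it held in eight of ten or more of these steps. Taken as it is, this step's barrier at M06-2X/def2-TZVP misses the one at ωB97M-V/def2-TZVP by 0.7 kcal/mol; once the median is added the distance is 0.5 kcal/mol (the sum: 75.2 kcal/mol): within the allowance. This step is one of the 309 steps counted.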